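Two new bonds have to be made in `CC[CH:1]=[C:4]=O.FC=[C:9]=[O:5]>>CC[C@@H:1]1[C:4](=O)[O:5]/[C:9]1=C/F`: C1-C9 forms and C4-O5 forms. Of the old double bonds, C1-C4 drops to a single bond and C9-O5 drops to a single bond. C1 carries the ethyl group, and C4 keeps its own oxygen as a carbonyl. O5 comes from the other ketene, whose C9 stays double-bonded to the carbon bearing fluorine. The product as drawn has a four-membered ring of three carbons and one oxygen. As drawn, from left to right, this step is a [2+2] cycloaddition of two ketenes to a 4-alkylidene beta-lactone (the diketene type).

As a synthetic chemist I want a number for the climb to that ring, and I want to see how much that number depends on the level used. The saddle point and the minima on both sides were optimised at B3LYP-D3(BJ)/def2-SVP, and every other level below is a single point on those geometries. How high is the barrier there, what is the energy of the whole step, and how far do these numbers differ from level to level?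

The level is B3LYP-D3(BJ)/def2-SVP in the gas phase and the energies are given in electronic energy, unless something else is named; a barrier is counted from the separated molecules. For the climb to the saddle point the calculation gives a barrier in electronic energy above the separated molecules at B3LYP-D3(BJ)/def2-SVP in the gas phase that comes to 6.3 kcal/mol. The whole step carries a reaction energy of -42.9 kcal/mol in electronic energy between the separate, relaxed molecules of the two sides at B3LYP-D3(BJ)/def2-SVP in the gas phase.

The next level keeps the same functional and changes only the basis set. The climb comes out as a barrier in electronic energy above the separated molecules at B3LYP-D3(BJ)/def2-TZVP//B3LYP-D3(BJ)/def2-SVP in the gas phase that comes to 8.8 kcal/mol. From reactants to product there is a reaction energy of -35.5 kcal/mol in electronic energy between the separate, relaxed molecules of the two sides at B3LYP-D3(BJ)/def2-TZVP//B3LYP-D3(BJ)/def2-SVP in the gas phase. Set against B3LYP-D3(BJ)/def2-SVP, B3LYP-D3(BJ)/def2-TZVP//B3LYP-D3(BJ)/def2-SVP raises the barrier, counted from the separated molecules, by 2.6 kcal/mol, both in electronic energy in the gas phase.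

The next level has the basis set of the geometry's own level and a different functional. On those geometries the climb is a barrier in electronic energy above the separated molecules at ωB97X-D/def2-SVP//B3LYP-D3(BJ)/def2-SVP in the gas phase that comes to 7.8 kcal/mol. The step as a whole comes with a reaction energy of -48.1 kcal/mol in electronic energy between the separate, relaxed molecules of the two sides at ωB97X-D/def2-SVP//B3LYP-D3(BJ)/def2-SVP in the gas phase. Set against B3LYP-D3(BJ)/def2-SVP, ωB97X-D/def2-SVP//B3LYP-D3(BJ)/def2-SVP raises the barrier, counted from the separated molecules, by 1.5 kcal/mol, both in electronic energy in the gas phase.

Staying with that functional, the basis set changes once more. On the same geometries the climb is a barrier in electronic energy above the separated molecules at ωB97X-D/6-311+G(d,p)//B3LYP-D3(BJ)/def2-SVP in the gas phase that comes to 8.4 kcal/mol. For the whole step the calculation has a reaction energy of -41.2 kcal/mol in electronic energy between the separate, relaxed molecules of the two sides at ωB97X-D/6-311+G(d,p)//B3LYP-D3(BJ)/def2-SVP in the gas phase. Set against B3LYP-D3(BJ)/def2-SVP, ωB97X-D/6-311+G(d,p)//B3LYP-D3(BJ)/def2-SVP raises the barrier, counted from the separated molecules, by 2.2 kcal/mol, both in electronic energy in the gas phase.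

The last level differs from the geometry's own in both functional and basis set. On the same geometries the climb is a barrier in electronic energy above the separated molecules at M06-2X/6-311+G(d,p)//B3LYP-D3(BJ)/def2-SVP in the gas phase that comes to 7.5 kcal/mol. Reactants to product come to a reaction energy of -40.7 kcal/mol in electronic energy between the separate, relaxed molecules of the two sides at M06-2X/6-311+G(d,p)//B3LYP-D3(BJ)/def2-SVP in the gas phase. Set against B3LYP-D3(BJ)/def2-SVP, M06-2X/6-311+G(d,p)//B3LYP-D3(BJ)/def2-SVP raises the barrier, counted from the separated molecules, by 1.3 kcal/mol, both in electronic energy in the gas phase.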